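Exam question: what path does the reaction `C[S:5]C.Fc1c(F)c(F)c([C:3](=[O:9])[O:8][OH:6])c(F)c1F>>C[S:5](C)=[O:6].Fc1c(F)c(F)c([C:3]([OH:9])=[O:8])c(F)c1F` follow, and how high is its barrier?

S5 carries two methyl groups and no oxygen. O6 bears H6 and is joined to O8, and O8 sits on the carbonyl carbon C3. C3 also holds the doubly bonded O9 and a pentafluorophenyl ring with five fluorine atoms. Two bonds form, S5-O6 and H6-O9, and two break, O6-H6 and O6-O8. O8-C3 rises to a double bond and C3-O9 drops to a single bond, so the carbonyl role passes from O9 to O8. O6 thus passes to S5, and H6 passes to O9.

As drawn, from left to right, this step is an oxidation of a sulfide or thiophene at sulfur by a peracid.

The forecaster pictured S5 as a soft nucleophile attacking O6 along the axis of O6-O8. It reasoned that electrons from S5 would enter the antibonding orbital of O6-O8. The forecaster reasoned that the ring on C3 should make O6 more electrophilic and should lower the barrier. It reasoned that the heavy atoms would drive the step and that H6 would stay on O6 until past the saddle point. It expected S5-O6 to change before O6-H6. The forecaster reasoned that a strongly downhill step should have a transition state resembling the reactants, which would make it early. It expected the heavy-atom transfer and the later proton shift to make the path run in two stages.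

Now the path itself. What follows is electronic energy at B3LYP-D3(BJ)/def2-SVP in the gas phase wherever nothing else is named, with each barrier counted from the complex of the two partners. The bond orders are of Wiberg's kind, in the IAO basis.

Turning to S5 and O6, at 4% of the stretch of the path in which the bonds change the electronic energy at B3LYP-D3(BJ)/def2-SVP in the gas phase is 7.4 kcal/mol above the complex of the two partners, with S5-O6 at 2.52 Å (bond order 0.12), H6-O9 at 1.84 Å (0.08), O6-H6 at 0.99 Å (0.76), O6-O8 at 1.51 Å (0.86).

Where does the transition state lie? The transition state comes at 32% of the stretch of the path in which the bonds change. The blind forecast that the transition state would be early holds: judged by how far the bond changes have come, the transition state is early.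

For the height of this saddle point, the calculation gives a barrier in electronic energy above the complex of the two partners at B3LYP-D3(BJ)/def2-SVP in the gas phase that comes to 10.8 kcal/mol. Beside it stands a barrier in electronic energy above the complex of the two partners at ωB97M-V/def2-TZVP//B3LYP-D3(BJ)/def2-SVP in the gas phase that comes to 16.8 kcal/mol. The blind forecast of 10.0 kcal/mol for the barrier in electronic energy above the complex of the two partners at B3LYP-D3(BJ)/def2-SVP in the gas phase came out 0.8 kcal/mol too low, which counts as a hit.

How far have the bonds around O6 come at the transition state? At the transition state, O6-O8 is further along than O6-H6. S5-O6 is further along than O6-H6 at the transition state.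

Do the bonds change together or one after the other? The blind forecast that S5-O6 would change before O6-H6 along the path holds: along the path S5-O6 changes before O6-H6. Along the path O6-O8 changes before O6-H6.

Where along the stretch do the two bonds of O6 that break reach their midpoints? O6-O8 is half changed at 37% of the stretch of the path in which the bonds change, while O6-H6 is half changed at 92% of that stretch.

And what does H6 do between O6 and O9? Along the path H6-O9 and O6-H6 change together.

As for the shape of the path, the blind forecast that the path would run in two stages does not hold: the path runs in one stage.

For O6-O8 and H6-O9, at 76% of the stretch of the path in which the bonds change the electronic energy at B3LYP-D3(BJ)/def2-SVP in the gas phase is 0.1 kcal/mol above the complex of the two partners, with S5-O6 at 1.73 Å (bond order 0.89), H6-O9 at 1.63 Å (0.21), O6-H6 at 1.06 Å (0.64), O6-O8 at 2.21 Å (0.10).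

The point at 76% of that stretch is not the path's end: its energy stands 46.1 kcal/mol above the minimum at the product end of the path. The whole path has a reaction energy in electronic energy between the minima at the two ends of the path at B3LYP-D3(BJ)/def2-SVP in the gas phase that comes to -46.0 kcal/mol. A basis as small as def2-SVP describes oxidised sulfur poorly. On the same geometries the more reliable ωB97M-V/def2-TZVP gives this step a reaction energy of -56.8 kcal/mol.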